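Which bonds have to be made and broken when `O=[N+]([O-])c1cccc([C:8](/[CH:6]=[CH:4]\[CH:3]=[CH2:5])=[O:7])c1>>O=[N+]([O-])c1cccc([C:8]2=[CH:6][CH:4]=[CH:3][CH2:5][O:7]2)c1` runs from left to right?

As drawn, from left to right, this step is a 6 pi electrocyclic ring closure.

C5-O7 is the one bond that has to be made, and no bond is broken outright. Let us look at what stands at each end of that new bond. The reactant is a ketone, and its carbonyl carbon, C8, holds O7 by a double bond. C8 also carries a benzene ring and a chain of four carbons. The benzene ring bears a nitro group meta to C8. The chain begins at C6, which is double-bonded to C4; C4 is singly bonded to C3, and C3 is double-bonded to C5. The C4-C6 double bond is drawn with C3 and C8 on the same side. C5 is a methylene end with two hydrogens, C3, C4 and C6 have one hydrogen each, and C8 and O7 have none.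

In the product, O7 and C5 are joined, and a six-membered ring of one oxygen and five carbons stands in the drawing: O7, C8, C6, C4, C3 and C5. C5-C3 drops to a single bond, and C5 is a methylene group between C3 and O7. C3-C4 rises to a double bond. C4-C6 drops to a single bond. C6-C8 rises to a double bond. C8-O7 drops to a single bond, and O7 is the ring oxygen.

Each barrier stands above the reactant at its lowest located minimum; the barriers told here are electronic energies, all at B3LYP-D3(BJ)/def2-SVP; every structure stays as optimised in the gas phase; a solvent model changes the energy alone. For this step a barrier of 22.3 kcal/mol in a conductor-like polarizable continuum model of acetonitrile stands beside one of 21.7 kcal/mol in the SMD (solvation model based on density) continuum model of acetonitrile: a change of -0.6 kcal/mol. Looking at all 134 counted steps of this class, eight of ten shifts lie from -0.9 kcal/mol to -0.5 kcal/mol, around a median of -0.7 kcal/mol; this step belongs to those counted and lies within that span. For a further step that belongs to this class, the barrier in the conductor-like model of acetonitrile less 0.7 kcal/mol serves as the estimate of the one in the SMD model of acetonitrile, in most cases within 0.2 kcal/mol, the span's greatest distance from the median; the margin is on the shift alone, not on how true either model is. For the step at hand, 22.3 kcal/mol less 0.7 kcal/mol gives 21.6 kcal/mol, and the calculation in the SMD model of acetonitrile has 21.7 kcal/mol; the gap, 0.1 kcal/mol, lies inside the margin; without the 0.7 kcal/mol of the rule the gap is 0.6 kcal/mol.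

How often such an estimate holds was counted on some computed cases of the class; for further cases it may hold less often.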